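Look first at what the forecaster could see: the drawn structures and the list of bonds that change. What could it not see? It had no energy, no length and no bond order from the calculation. You stand in the same place now, so here is the reaction as drawn: `CC(C)(C)O[C@@:2](Oc1ccccc1)([N@@H+:5]1CCC[C@@H]2O[C@@](O)(Cn3ccc4ccccc4c3=O)C[C@H]21)[O-:1].[c:6]1(cccc[nH:4]1)=[O:8]>>[C@]1(Cn2ccc3ccccc3c2=O)(O)C[C@H]2[N:5]([C@@:2](OC(C)(C)C)(Oc3ccccc3)[OH:1])CCC[C@@H]2O1.[n:4]1cccc[c:6]1[OH:8]`.

The drawing shows a proton relay by way of 2-pyridone which converts a zwitterionic tetrahedral adduct into the neutral one.

Read the left side with me. In the substrate C2 carries four groups: a tert-butoxy group, a phenoxy group, O1 and the ring nitrogen N5. O1 bears a formal negative charge. N5 bears a formal positive charge and the hydrogen H5. The pyridone is a six-membered ring. It has H4 on N4 and O8 doubly bonded to C6. Which bonds must change? O1-H4 and H5-O8 form, while N5-H5 and N4-H4 break. On the right side O1 bears the former H4 and N5 has lost its formal charge. The pyridone has become a hydroxypyridine, with the former H5 on O8 and no hydrogen on N4.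

What did the forecaster make of this? Take the energy.

The forecaster reasoned that separated charges on nearby atoms would be strongly destabilising in the gas phase. It thought that neutralising them should repay the cost of forming what it mistook for the less stable tautomer of the pyridone, though in the gas phase the hydroxypyridine is slightly the more stable one. It argued that the driving force should be large. The forecaster reasoned that only light atoms would move. It assumed that the two partners would be preorganised for the relay. From all this it inferred its figure for the barrier.

And the two protons? The forecaster reasoned that the nitrogen proton of the pyridone would be fairly acidic and that the alkoxide oxygen O1 would be the strongest base present. It concluded that the N4-H4 bond should be clearly broken at the transition state. The forecaster thought that the ammonium proton H5 would be acidic too. It pictured H5 moving as negative charge built up on O8. It expected the N5-H5 bond to be stretched only moderately at the transition state.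

Now you can turn to the calculation.

Energies and coordinates were computed with the neural network potential OrbMol v2.

Barriers count from the minimum at the start of the path, as gas-phase electronic energy; in that minimum the molecules lie together as a single complex.

How do the two sides of the step compare? Set side by side, they give a 0.0 kcal/mol reaction energy from one end of the path to the other, with the products still together as one complex. At this level, and from complex to complex, the driving force falls short of the large one that the forecaster expected. And what is the barrier? The computation shows a barrier of 7.4 kcal/mol. The blind forecast of 3.0 kcal/mol for the barrier turned out 4.4 kcal/mol too low. The barrier is counted from one conformer and arrangement of the partners, and a lower one may exist.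

Now look at the bonds themselves. The bond orders are of Wiberg's kind, by GFN2-xTB. How far has each bond changed at the saddle point? For the two bonds that form, you read an O1-H4 bond order of 0.54 in the transition structure and an H5-O8 bond order of 0.23. For the two that break, you read an N5-H5 bond order of 0.66 and an N4-H4 bond order of 0.32. The same structure also has a C2-O1 bond order of 1.12 and an O8-C6 bond order of 1.37.

What about the lengths? Take the two forming bonds. O1-H4 in the transition structure, 1.13 Å, is shorter than H5-O8, 1.44 Å. In the product the computed structure shows O1-H4 of length 1.00 Å in the path's last minimum and H5-O8 at 1.00 Å at the product end.

Then the ammonium proton. The reactant has N5-H5 of length 1.04 Å at the reactant end. The saddle point has N5-H5 at 1.12 Å at the saddle. The guess of 1.20 Å for N5-H5 ended up 0.08 Å too long.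

Then the proton of the pyridone. The reactant has an N4-H4 distance of 1.04 Å at the reactant end of the path. The saddle point has N4-H4 at 1.39 Å in the transition structure. The forecast of 1.40 Å for N4-H4 was 0.01 Å too long. The potential approximates ωB97M-V/def2-TZVPD. One shift fitted to DFT on related steps lowered the energy of the saddle point by three tenths of a kcal/mol. The electronic energies hold no zero-point energy, and a hydrogen moves in this step.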